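How high is the barrier of this step, `O=C(N/N=C/c1ccco1)c1ccc(Br)[c:6]c1OC[CH:8]=[CH2:2]>>O=C(N/N=C/c1ccco1)c1ccc(Br)[c:6]2c1OC[CH:8][CH2:2]2`?

The change drawn is an attack of an aryl radical on an allyl group that makes a six-membered ring.

Which bonds have to change? As drawn, one new bond forms, C2-C6, between the terminal alkene carbon C2 and the ring carbon C6 that carries the unpaired electron. C2-C8 falls to a single bond, and C8 bears the unpaired electron in the product.

Which groups stand next to the reacting atoms? C6 lies between the ring carbon bearing bromine and the ring carbon bearing the oxygen. That oxygen is joined through a methylene group to C8, and C2 carries only hydrogens. The ring that closes runs through C6, the oxygen-bearing ring carbon, the oxygen, the methylene carbon, C8 and C2. The side chain on the other neighbour of the oxygen-bearing ring carbon, with its carbonyl group and furan ring, is drawn the same on both sides.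

How far apart are C2 and C6 in the transition state? The calculation finds C2-C6 measuring 2.34 Å at the transition state, against C2-C6 at 1.51 Å at the end of the path.

What length does C2-C8 have in each of the three structures? The optimised structures have a C2-C8 length of 1.32 Å at the start of the path, C2-C8 at 1.34 Å at the saddle point and C2-C8 at 1.48 Å at the path's end.

Now the energies. For these, counting starts at the minimum at the start of the path, with gas-phase electronic energy. The source of both geometries and energies is the neural network potential OrbMol v2. This step has a barrier that comes to 6.2 kcal/mol. The barrier is that of one starting conformer.

Where does the step end? It closes with a -40.0 kcal/mol reaction energy between the path's two minima. The potential was trained to match ωB97M-V in def2-TZVPD.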